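`CCOC(=O)/[CH:1]=[CH:7]/[O:6][CH2:3][C:5]#[CH:9]>>CCOC(=O)[C@H:1]([CH:9]=[C:5]=[CH2:3])[CH:7]=[O:6]`

`Brc1ccc(/[CH:1]=[CH:7]/[O:6][CH2:3][C:5]#[CH:9])cc1>>Brc1ccc([C@H:1]([CH:9]=[C:5]=[CH2:3])[CH:7]=[O:6])cc1`

Read from left to right, both reactions drawn here are of one class: each is a propargyl Claisen-type [3,3]-sigmatropic rearrangement to an allene.

The ethoxycarbonyl member and the 4-bromophenyl member share one reacting chain. C1 is double-bonded to C7, C7 carries O6, O6 is joined to the methylene carbon C3, and C3 is joined to C5, which is triply bonded to the terminal carbon C9. Each reactant is therefore a vinyl propargyl ether. In both reactions C1-C9 forms and O6-C3 breaks. C7-O6 rises to a double bond, and C1-C7 drops to a single bond. C3-C5 rises to a double bond, and C5-C9, drawn triple in the reactant, is drawn double in the product. The one group that is changed sits directly on C1, an atom that gains a bond. In the ethoxycarbonyl member this group is an ethyl ester attached through its carbonyl carbon. In the 4-bromophenyl member it is a benzene ring with bromine para to the point of attachment. Each product is an aldehyde, with C7 and O6 as its carbonyl group. C9, C5 and C3 make up a terminal allene, and C1 carries the aldehyde carbon, the allene carbon C9, one hydrogen and the changed group, and is drawn as a single stereocentre.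

Both media use one set of geometries, optimised in the gas phase; the zero of both barriers is the reactant at its lowest located minimum; which barrier is the lower is said only for gaps over 1.0 kcal/mol; every barrier below is an electronic energy at B3LYP-D3(BJ)/def2-SVP.

In the gas phase the calculation gives 30.2 kcal/mol for the ethoxycarbonyl member and 26.8 kcal/mol for the 4-bromophenyl member: the 4-bromophenyl member has the lower barrier, by 3.4 kcal/mol.

The ethoxycarbonyl member's barrier stands at 30.4 kcal/mol and the 4-bromophenyl member's at 27.3 kcal/mol in a conductor-like polarizable continuum model of toluene: the two lie 3.1 kcal/mol apart, and the 4-bromophenyl member has the lower barrier.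

The ethoxycarbonyl member's barrier moves by +0.2 kcal/mol from the gas phase to the conductor-like model of toluene, the 4-bromophenyl member's by +0.5 kcal/mol; the gap, the 4-bromophenyl member's barrier less the ethoxycarbonyl member's, goes from -3.4 kcal/mol to -3.1 kcal/mol: a move of 0.3 kcal/mol.

For the 79 pairs counted in this class, which 54 reactions make up, 0.3 kcal/mol is the median size of a barrier's move and 0.2 kcal/mol that of a gap's; eight of ten gaps move by 0.3 kcal/mol or less; where the gap is called in the gas phase, in 64 pairs, the order holds in the conductor-like model of toluene in 64, turns in none and is too close to call in none; this pair is among those counted.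

Should a further pair of this class come up, the gap in the conductor-like model of toluene is usually found within 0.3 kcal/mol of the gap in the gas phase; a single barrier moves further, though by less than twice as much: 0.3 kcal/mol in the median against 0.2 kcal/mol; how true the continuum model is lies outside these numbers.

Here the gap moves by 0.3 kcal/mol, which is within the allowance of 0.3 kcal/mol; the pair's order holds: the 4-bromophenyl member has the lower barrier in the gas phase and in the conductor-like model of toluene.

How often such an estimate holds was counted on some computed cases of the class; for further cases it may hold less often.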